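`Cl[C:2]([CH:1]=[CH2:3])=[CH2:6].O=C1NC(=O)[CH:7]=[CH:5]1`

Two bonds have to be made: C3-C5 forms and C6-C7 forms. No bond is cut outright. Within the diene `Cl[C:2]([CH:1]=[CH2:3])=[CH2:6]`, C3-C1 drops to a single bond, C2-C6 drops to a single bond, and C1-C2 rises to a double bond. In the ring partner `O=C1NC(=O)[CH:7]=[CH:5]1`, C5-C7 drops to a single bond. The product is `O=C1NC(=O)[C@@H:7]2[CH2:6][C:2](Cl)=[CH:1][CH2:3][C@H:5]12`, with the chlorine still on C2.

What shape does the saddle point take? The six reacting atoms C1, C2, C3, C5, C6 and C7 form a ring there, and the approach is endo. The saddle point and the minima on both sides of it were optimised at B3LYP-D3(BJ)/def2-SVP in the gas phase; every other level named below is a single point on those structures.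

How high is the barrier at the geometry's own level? A convention comes in here: unless something else is named, an energy here is an electronic energy at B3LYP-D3(BJ)/def2-SVP in the gas phase, and a barrier is counted from the separated molecules. On that footing the calculation finds a barrier in electronic energy above the separated molecules at B3LYP-D3(BJ)/def2-SVP in the gas phase that comes to 6.3 kcal/mol. The step ends with a reaction energy of -50.3 kcal/mol in electronic energy between the separate, relaxed molecules of the two sides at B3LYP-D3(BJ)/def2-SVP in the gas phase.

What is left when the same name is taken without its added term? The single points yield a barrier in electronic energy above the separated molecules at B3LYP/def2-SVP//B3LYP-D3(BJ)/def2-SVP in the gas phase that comes to 17.8 kcal/mol. As for the shift, set against B3LYP-D3(BJ)/def2-SVP, B3LYP/def2-SVP//B3LYP-D3(BJ)/def2-SVP raises the barrier, counted from the separated molecules, by 11.5 kcal/mol, both in electronic energy in the gas phase. For the whole step this level has a reaction energy of -41.7 kcal/mol in electronic energy between the separate, relaxed molecules of the two sides at B3LYP/def2-SVP//B3LYP-D3(BJ)/def2-SVP in the gas phase.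

What does the other level with the same basis set say? Here the result is a barrier in electronic energy above the separated molecules at ωB97X-D/def2-SVP//B3LYP-D3(BJ)/def2-SVP in the gas phase that comes to 10.7 kcal/mol. Set against B3LYP-D3(BJ)/def2-SVP, ωB97X-D/def2-SVP//B3LYP-D3(BJ)/def2-SVP raises the barrier, counted from the separated molecules, by 4.4 kcal/mol, both in electronic energy in the gas phase.

Next come the levels whose names carry other basis sets. How high is the saddle point there? One of them returns a barrier in electronic energy above the separated molecules at M06-2X/6-311+G(d,p)//B3LYP-D3(BJ)/def2-SVP in the gas phase that comes to 10.2 kcal/mol. Set against B3LYP-D3(BJ)/def2-SVP, M06-2X/6-311+G(d,p)//B3LYP-D3(BJ)/def2-SVP raises the barrier, counted from the separated molecules, by 3.9 kcal/mol, both in electronic energy in the gas phase.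

And the two that share one basis set between them? The single points of one of them come out as a barrier in electronic energy above the separated molecules at PBE0-D3(BJ)/def2-TZVP//B3LYP-D3(BJ)/def2-SVP in the gas phase that comes to 7.7 kcal/mol. Set against B3LYP-D3(BJ)/def2-SVP, PBE0-D3(BJ)/def2-TZVP//B3LYP-D3(BJ)/def2-SVP raises the barrier, counted from the separated molecules, by 1.4 kcal/mol, both in electronic energy in the gas phase. Its reaction energy appears as a reaction energy of -53.6 kcal/mol in electronic energy between the separate, relaxed molecules of the two sides at PBE0-D3(BJ)/def2-TZVP//B3LYP-D3(BJ)/def2-SVP in the gas phase.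

The remaining level has a barrier in electronic energy above the separated molecules at ωB97M-V/def2-TZVP//B3LYP-D3(BJ)/def2-SVP in the gas phase that comes to 13.1 kcal/mol. Set against B3LYP-D3(BJ)/def2-SVP, ωB97M-V/def2-TZVP//B3LYP-D3(BJ)/def2-SVP raises the barrier, counted from the separated molecules, by 6.8 kcal/mol, both in electronic energy in the gas phase.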